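`N#CC[C:4]#[N+:1][S-:7].CO[C@@H](C)[CH:9]=[O:5]`

Which of the bonds C4-O5, S7-C9, C4-N1 and O5-C9 have to be made, and which broken, in `N#CC[C:4]#[N+:1][S-:7].CO[C@@H](C)[CH:9]=[O:5]>>CO[C@@H](C)[C@@H:9]1[S:7][N:1]=[C:4](CC#N)[O:5]1`?

As drawn, from left to right, this step is a 1,3-dipolar cycloaddition of a nitrile sulfide to a carbonyl group.

Start with the left side. The nitrile sulfide is a chain of S7, N1 and C4, with a triple bond between N1 and C4, a formal positive charge on N1 and a formal negative charge on S7. C4 carries a cyanomethyl group. Its partner is an aldehyde, with C9 as the carbonyl carbon and O5 as the carbonyl oxygen. C9 carries one hydrogen and a carbon that bears a methoxy group and a methyl group; that carbon is a stereocentre.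

Now to the bonds, which answer your question. C4-O5 forms, joining the carbon end of the nitrile sulfide to the carbonyl oxygen. S7-C9 forms, joining the sulfur end to the carbonyl carbon. C4-N1 drops to a double bond, and O5-C9 drops to a single bond. On the right side, N1 and S7 carry no formal charge.

The molecule on the right has a five-membered ring holding one oxygen, one sulfur, one nitrogen and two carbons. C9 is a new stereocentre as drawn.

A reaction energy here is the product side's energy less the reactant side's, taken between the separate, relaxed molecules of the two sides; the class is one in which two molecules become one; a single level serves throughout, B3LYP-D3(BJ)/def2-SVP in the gas phase, for geometries and harmonic frequencies too; 298.15 K, every species an ideal gas at 1 atm. The correction of this step is +18.1 kcal/mol: its reaction energy is -42.2 kcal/mol in electronic energy and -24.1 kcal/mol in free energy. The entropy term alone comes to +15.1 kcal/mol: the product is one molecule where two moved and turned freely, and that motion is now vibration; the rest of the correction, +3.0 kcal/mol, is zero-point energy and thermal enthalpy. Over all 22,021 computed steps in which two molecules become one, whatever their class, none larger than 28 non-hydrogen atoms, the correction has a median of +18.1 kcal/mol, and four in five lie between +16.1 kcal/mol and +19.7 kcal/mol; where no class is known, add 18.1 kcal/mol to the electronic reaction energy and keep a margin of 2.0 kcal/mol. That margin comes from the classes counted, most of them cycloadditions, and does not hold for every class: many steps that join two molecules add only about 15 kcal/mol. Among 63 counted steps of this class the median correction is +17.1 kcal/mol; +15.7 kcal/mol to +18.1 kcal/mol holds four in five; this step's own correction lies at the upper end of that range. To estimate the reaction energy in free energy of a further step of this class, add 17.1 kcal/mol to its electronic reaction energy and allow 1.4 kcal/mol, that range's farthest reach from its median; what the margin covers is the correction's spread, not the error of a reaction energy. For this step the coarser estimate, -24.1 kcal/mol, meets the computed value to the tenth. By the class's median, -42.2 kcal/mol plus 17.1 kcal/mol, the estimate for this step is -25.1 kcal/mol: a gap of 1.0 kcal/mol to the computed -24.1 kcal/mol, inside the class's margin of 1.4 kcal/mol; on this step the rule by the count of molecules is the closer of the two. For steps much like this one the more reliable ωB97M-V/def2-TZVP puts the electronic reaction energy about 8 kcal/mol lower than B3LYP-D3(BJ)/def2-SVP does, which would make it about -50 kcal/mol for this step.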